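`CC[C@:8](CC(F)(F)F)([CH2:9]C)[S@@:3](C)=[O:6]>>CC/[C:8](CC(F)(F)F)=[CH:9]/C.C[S:3][OH:6]`

`CC[C@:8](CC(=O)C(F)(F)F)([CH2:9]C)[S@@:3](C)=[O:6]>>CC/[C:8](CC(=O)C(F)(F)F)=[CH:9]/C.C[S:3][OH:6]`

The two reactions drawn here belong to one class: read from left to right, each is a sulfoxide syn elimination.

The reacting atoms are the same in the trifluoromethyl member and the trifluoroacetyl member. In each molecule, C8 carries four substituents and no hydrogen: the sulfur S3, the carbon C9, an ethyl group and a methylene group. S3 bears a methyl group and the sulfoxide oxygen O6. C9 is the methylene carbon of a second ethyl group on C8, and H9 is one of its hydrogens. In both reactions, H9 passes from C9 to O6: H9-O6 forms and H9-C9 breaks. C8-S3 breaks in the same step, C9-C8 rises to a double bond, and S3-O6 drops to a single bond.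

The one change lies in the substituent on the remaining methylene carbon bonded to C8. In the trifluoromethyl member, this carbon bears a trifluoromethyl group. In the trifluoroacetyl member, it bears a trifluoroacetyl group, attached through the carbonyl carbon. In both molecules, this methylene carbon stands between the changed group and the reacting atom C8.

Each reaction gives an alkene and a small sulfur compound. In the alkene, C8 bears the ethyl group and the methylene carbon with its substituent, while C9 bears a methyl group and one hydrogen. In the sulfur compound, common to both reactions, S3 bears the methyl group and O6, and O6 bears the former H9.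

One set of geometries, from B3LYP-D3(BJ)/def2-SVP, serves both levels; both members' barriers are counted from the reactant at its lowest located minimum; which barrier is the lower is said only for gaps over 1.0 kcal/mol; every barrier below is an electronic energy in the gas phase.

At B3LYP-D3(BJ)/def2-SVP the calculation gives 21.5 kcal/mol for the trifluoromethyl member and 22.9 kcal/mol for the trifluoroacetyl member; the trifluoromethyl member's is the lower by 1.4 kcal/mol.

At B3LYP-D3(BJ)/def2-TZVP one finds a barrier of 26.6 kcal/mol for the trifluoromethyl member and of 27.7 kcal/mol for the trifluoroacetyl member, a gap of 1.1 kcal/mol with the trifluoromethyl member as the lower.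

The change from B3LYP-D3(BJ)/def2-SVP to B3LYP-D3(BJ)/def2-TZVP moves the trifluoromethyl member's barrier by +5.1 kcal/mol and the trifluoroacetyl member's by +4.8 kcal/mol: the gap (the trifluoroacetyl member's barrier less the trifluoromethyl member's) goes from +1.4 kcal/mol to +1.1 kcal/mol and so moves by 0.3 kcal/mol.

Across 74 counted pairs of 69 reactions in this class, the same change of level moves a barrier by 6.2 kcal/mol in the median and a pair's gap by 0.7 kcal/mol, sizes without sign; eight of ten gaps move by 1.5 kcal/mol or less; of the 59 pairs whose gap is called at B3LYP-D3(BJ)/def2-SVP, the order at B3LYP-D3(BJ)/def2-TZVP is the same in 54, the reverse in none and too close to call in 5; the count takes in this pair too.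

As for a further pair of this class, the estimate of the gap at B3LYP-D3(BJ)/def2-TZVP is the gap at B3LYP-D3(BJ)/def2-SVP, to within 1.5 kcal/mol in eight cases of ten; a barrier by itself moves by 6.2 kcal/mol in the median, at least twice as far as a gap (0.7 kcal/mol); none of these numbers says how accurate either level is.

The gap of this pair moves by 0.3 kcal/mol, which lies within the 1.5 kcal/mol that covers eight cases of ten; the trifluoromethyl member has the lower barrier at B3LYP-D3(BJ)/def2-SVP and at B3LYP-D3(BJ)/def2-TZVP alike: the order holds.

How often such an estimate holds was counted on some computed cases of the class; for further cases it may hold less often.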